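In `C[N-:9][N+:2]#[C:8]C(F)(F)F`, a chain of three atoms runs from C8 through N2 to N9. C8 carries the trifluoromethyl group. N9 carries a methyl group and the formal negative charge, while N2 bears the formal positive charge and has no substituent. C8 and N2 are joined by a triple bond as drawn. In `OC[C:7]#[CH:4]`, the triple bond C7-C4 has a hydrogen on C4 and a hydroxymethyl group on C7. The reaction as drawn runs `C[N-:9][N+:2]#[C:8]C(F)(F)F.OC[C:7]#[CH:4]>>C[n:9]1[n:2][c:8](C(F)(F)F)[c:7](CO)[cH:4]1`. The step drawn here, read from left to right, is a 1,3-dipolar cycloaddition of a nitrile imine to an alkyne.

Two bonds form: C8-C7 and N9-C4. The drawn product holds a ring of five atoms, with the trifluoromethyl group and the hydroxymethyl group on the neighbouring ring carbons C8 and C7, and a hydrogen on C4. The bonds C8-N2 and C7-C4, triple on the left, are ring bonds on the right.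

What stays open is a number. How high does this saddle point stand as a bare electronic energy? What happens to that figure once zero-point energy enters, and then the thermal terms? How far does the treatment of low modes move a free energy, and how far does the standard state?

For what comes next, the level is ωB97M-V/def2-TZVP//B3LYP-D3(BJ)/def2-SVP in the gas phase and the energies are given in electronic energy, unless something else is named; a barrier is counted from the separated molecules. The calculation places the saddle point at a barrier in electronic energy above the separated molecules at ωB97M-V/def2-TZVP//B3LYP-D3(BJ)/def2-SVP in the gas phase that comes to 7.2 kcal/mol.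

Zero-point energy then enters, and the saddle point lies at a barrier in electronic energy with zero-point energy above the separated molecules at ωB97M-V/def2-TZVP//B3LYP-D3(BJ)/def2-SVP in the gas phase that comes to 8.0 kcal/mol. Going from electronic energy to electronic energy with zero-point energy at B3LYP-D3(BJ)/def2-SVP in the gas phase moves the barrier, counted from the separated molecules, by 0.8 kcal/mol, which counts as about the same. Enthalpy comes next, as a barrier in enthalpy above the separated molecules at ωB97M-V/def2-TZVP//B3LYP-D3(BJ)/def2-SVP in the gas phase that comes to 7.6 kcal/mol. Going from electronic energy to enthalpy at B3LYP-D3(BJ)/def2-SVP in the gas phase moves the barrier, counted from the separated molecules, by 0.4 kcal/mol, which counts as about the same.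

For free energy with harmonic modes, the saddle point stands at a barrier in free energy (harmonic, 1 atm) above the separated molecules at ωB97M-V/def2-TZVP//B3LYP-D3(BJ)/def2-SVP in the gas phase that comes to 21.1 kcal/mol. Going from electronic energy to free energy (harmonic, 1 atm) at B3LYP-D3(BJ)/def2-SVP in the gas phase raises the barrier, counted from the separated molecules, by 13.9 kcal/mol. The treatment of low modes after Grimme gives a barrier in free energy (low modes after Grimme, 1 atm) above the separated molecules at ωB97M-V/def2-TZVP//B3LYP-D3(BJ)/def2-SVP in the gas phase that comes to 21.2 kcal/mol. Going from electronic energy to free energy (low modes after Grimme, 1 atm) at B3LYP-D3(BJ)/def2-SVP in the gas phase raises the barrier, counted from the separated molecules, by 14.0 kcal/mol.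

The standard state of a free energy among dissolved molecules is the fixed reference concentration at which each species is counted. With harmonic modes on that footing, the calculation arrives at a barrier in free energy (harmonic, 1 M) above the separated molecules at ωB97M-V/def2-TZVP//B3LYP-D3(BJ)/def2-SVP in the gas phase that comes to 19.2 kcal/mol. With low modes after Grimme on that footing, the saddle point stands at a barrier in free energy (low modes after Grimme, 1 M) above the separated molecules at ωB97M-V/def2-TZVP//B3LYP-D3(BJ)/def2-SVP in the gas phase that comes to 19.3 kcal/mol.

The step leads to the ring. It shows a -114.1 kcal/mol reaction energy in electronic energy between the minima at the two ends of the path at ωB97M-V/def2-TZVP//B3LYP-D3(BJ)/def2-SVP in the gas phase. It also shows a -110.2 kcal/mol reaction energy in electronic energy between the minima at the two ends of the path at B3LYP-D3(BJ)/def2-SVP in the gas phase.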